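In `C/[N+:8]([O-:2])=[CH:1]/c1cccc(Cl)c1.C[C:3]1=[CH:9]C1>>C[N:8]1[O:2][C@@:3]2(C)C[C@H:9]2[C@@H:1]1c1cccc(Cl)c1`, C1 carries a hydrogen and a chlorophenyl ring with chlorine at a meta position, N8 carries a methyl group and O2, and on the three-membered ring of the other partner C3 carries a methyl group while C9 carries a hydrogen. N8 bears a formal positive charge and O2 a formal negative one, while C3 and C9 share a double bond and a ring methylene. The step drawn here, read from left to right, is a 1,3-dipolar cycloaddition of a nitrone to an alkene. The ring that holds the reacting double bond sits under the dipole's middle atom, and the group on that ring's reacting carbon points away from that atom. Two bonds form, C1-C9 and O2-C3, and the reacting atoms C1, N8, O2, C3 and C9 close a ring of five atoms. C1-N8 drops to a single bond, and C9-C3 drops to a single bond.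

The forecaster reasoned that the three-membered ring would be the decisive part. It reasoned that rehybridizing C3 and C9 from trigonal to tetrahedral would release energy stored in that ring. The forecaster argued that a barrier in bare electronic energy would include no entropy penalty. It expected a barrier below that of a simple alkene. The forecaster reasoned that the reaction energy would combine the gain of turning pi bonds into new single bonds with the release from that ring. It expected a downhill step.

What follows is electronic energy at ωB97M-V/def2-TZVP on geometries from B3LYP-D3(BJ)/def2-SVP in the gas phase, with each barrier counted from the separated molecules, wherever nothing else is named. The calculation gives the step a barrier of 9.1 kcal/mol at ωB97M-V/def2-TZVP//B3LYP-D3(BJ)/def2-SVP in the gas phase, in electronic energy, above the separated molecules. The blind forecast of 10.0 kcal/mol for the barrier in electronic energy above the separated molecules at ωB97M-V/def2-TZVP//B3LYP-D3(BJ)/def2-SVP in the gas phase turned out 0.9 kcal/mol too high, which counts as a hit.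

Zero-point energy is the vibrational energy that a molecule keeps even at absolute zero. With this term included, the step shows a barrier of 10.2 kcal/mol at ωB97M-V/def2-TZVP//B3LYP-D3(BJ)/def2-SVP in the gas phase, in electronic energy with zero-point energy, above the separated molecules. Enthalpy comes next, with a barrier of 9.6 kcal/mol at ωB97M-V/def2-TZVP//B3LYP-D3(BJ)/def2-SVP in the gas phase, in enthalpy, above the separated molecules. Free energy then gives a barrier of 23.3 kcal/mol at ωB97M-V/def2-TZVP//B3LYP-D3(BJ)/def2-SVP in the gas phase, in free energy (harmonic, 1 atm), above the separated molecules. Changing the treatment of low modes gives a barrier of 23.8 kcal/mol at ωB97M-V/def2-TZVP//B3LYP-D3(BJ)/def2-SVP in the gas phase, in free energy (low modes after Grimme, 1 atm), above the separated molecules. Moving the harmonic free energy to the other standard state gives a barrier of 21.4 kcal/mol at ωB97M-V/def2-TZVP//B3LYP-D3(BJ)/def2-SVP in the gas phase, in free energy (harmonic, 1 M), above the separated molecules. With the low modes treated as before, that state gives a barrier of 21.9 kcal/mol at ωB97M-V/def2-TZVP//B3LYP-D3(BJ)/def2-SVP in the gas phase, in free energy (low modes after Grimme, 1 M), above the separated molecules.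

The structures stay fixed while the method changes. Level after level on the same structures (the saddle point and the minima on both sides, from B3LYP-D3(BJ)/def2-SVP), the barrier in electronic energy above the separated molecules in the gas phase reads 4.9 kcal/mol at B3LYP-D3(BJ)/def2-SVP, 14.8 kcal/mol at B3LYP/6-31G(d), 6.8 kcal/mol at M06-2X/6-31G(d), 10.0 kcal/mol at ωB97X-D/6-311+G(d,p) and 9.1 kcal/mol at ωB97M-V/def2-TZVP. Three of these changes can also be put as shifts. First, in electronic energy in the gas phase, the change from B3LYP-D3(BJ)/def2-SVP to B3LYP/6-31G(d)//B3LYP-D3(BJ)/def2-SVP raises the barrier, counted from the separated molecules, by 9.9 kcal/mol. Next, in electronic energy in the gas phase, the change from B3LYP-D3(BJ)/def2-SVP to M06-2X/6-31G(d)//B3LYP-D3(BJ)/def2-SVP raises the barrier, counted from the separated molecules, by 1.9 kcal/mol. Then, in electronic energy in the gas phase, the change from B3LYP-D3(BJ)/def2-SVP to ωB97X-D/6-311+G(d,p)//B3LYP-D3(BJ)/def2-SVP raises the barrier, counted from the separated molecules, by 5.1 kcal/mol.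

Solvent comes last, with two continuum models for each of two solvents. For the first solvent, at B3LYP-D3(BJ)/def2-SVP, in electronic energy, a conductor-like polarizable continuum model of toluene in place of the gas phase raises the barrier, counted from the separated molecules, by 1.6 kcal/mol. In turn, at B3LYP-D3(BJ)/def2-SVP, in electronic energy, the SMD (solvation model based on density) continuum model of toluene in place of the gas phase raises the barrier, counted from the separated molecules, by 2.9 kcal/mol. For the second solvent, at B3LYP-D3(BJ)/def2-SVP, in electronic energy, a conductor-like polarizable continuum model of acetonitrile in place of the gas phase raises the barrier, counted from the separated molecules, by 3.0 kcal/mol. In turn, at B3LYP-D3(BJ)/def2-SVP, in electronic energy, the SMD (solvation model based on density) continuum model of acetonitrile in place of the gas phase raises the barrier, counted from the separated molecules, by 3.6 kcal/mol.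

What remains is where the step leads. The path closes with a -45.7 kcal/mol reaction energy at ωB97M-V/def2-TZVP//B3LYP-D3(BJ)/def2-SVP in the gas phase, in electronic energy, between the minima at the two ends of the path. The same path carries a -37.2 kcal/mol reaction energy at B3LYP-D3(BJ)/def2-SVP in the gas phase, in electronic energy, between the minima at the two ends of the path. The step also has a -54.6 kcal/mol reaction energy at ωB97M-V/def2-TZVP//B3LYP-D3(BJ)/def2-SVP in the gas phase, in electronic energy, between the separate, relaxed molecules of the two sides. The blind forecast of -50.0 kcal/mol for the reaction energy in electronic energy between the separate, relaxed molecules of the two sides at ωB97M-V/def2-TZVP//B3LYP-D3(BJ)/def2-SVP in the gas phase turned out 4.6 kcal/mol too high.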